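Which groups sit on or next to the reacting atoms? The drawing holds the answer: `C/[N+:3]([CH2-:9])=[CH:5]/C#N.CO/[CH:6]=[CH:2]/C>>CO[C@H:6]1[C@H:5](C#N)[N:3](C)[CH2:9][C@@H:2]1C`. The step drawn here, read from left to right, is a 1,3-dipolar cycloaddition of an azomethine ylide to an alkene.

What does each molecule carry? The ylide `[CH2-:9]/[N+:3](C)=[CH:5]\C#N` has a cyano group on C5 and a methylene end at C9. N3, between these two carbons, bears a methyl group and the formal positive charge, and C9 bears the formal negative charge. The alkene `C/[CH:2]=[CH:6]/OC` has a methoxy group on C6 and a methyl group on C2, drawn trans across the double bond.

Which bonds are new? Two bonds form. C5-C6 joins the cyano-bearing carbon to the methoxy-bearing carbon, and C9-C2 joins the methylene end to the methyl-bearing carbon. None breaks.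

What is gone from the two molecules? C6-C2 drops to a single bond. The carbon-nitrogen double bond of the ylide is drawn as a single bond on the product side, and the formal charges on N3 and C9 are absent there.

What stands on the product side? The product `CO[C@@H:6]1[C@@H:2](C)[CH2:9][N:3](C)[C@H:5]1C#N` is one molecule, a five-membered ring of four carbons and one nitrogen. C5, C6 and C2 each carry a drawn configuration in it.

The level is B3LYP-D3(BJ)/def2-SVP in the gas phase, for geometries and harmonic frequencies too; throughout this class two molecules become one; each reaction energy is the difference between the separate, relaxed molecules of the two sides: what the product side has, less what the reactant side has; free energies are for ideal gases at 298.15 K, each species at 1 atm. The electronic reaction energy of this step, -53.4 kcal/mol, becomes -35.2 kcal/mol in free energy: the correction amounts to +18.2 kcal/mol. The entropy term alone comes to +14.9 kcal/mol: the product is one molecule where two moved and turned freely, and that motion is now vibration; beside the entropy term stands +3.3 kcal/mol of zero-point energy and thermal enthalpy. Over all 22,021 computed steps in which two molecules become one, whatever their class, none larger than 28 non-hydrogen atoms, the median correction is +18.1 kcal/mol, four in five from +16.1 kcal/mol to +19.7 kcal/mol; so a step of no known class is estimated by its electronic reaction energy plus 18.1 kcal/mol, with 2.0 kcal/mol as the margin. That count is mostly of cycloadditions, though, and a whole class of any kind can lie outside its margin, often at about 15 kcal/mol. In this one class 449 steps are counted: median correction +18.7 kcal/mol, four fifths of them between +17.6 kcal/mol and +19.7 kcal/mol; this step lies inside that range. The reaction energy in free energy of a further step of this class is estimated by its electronic reaction energy plus 18.7 kcal/mol, the margin being 1.1 kcal/mol, as far as that range reaches from the median; what the margin covers is the correction's spread, not the error of a reaction energy. On this step the coarser rule gives -35.3 kcal/mol against -35.2 kcal/mol computed: 0.1 kcal/mol apart, inside the coarser rule's margin of 2.0 kcal/mol. By the class's median, -53.4 kcal/mol plus 18.7 kcal/mol, the estimate for this step is -34.7 kcal/mol: a gap of 0.5 kcal/mol to the computed -35.2 kcal/mol, inside the class's margin of 1.1 kcal/mol; of the two the rule by the count of molecules lands nearer.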